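The problem as set: the keto compound `CC(=O)CONO` can hand two hydrogens from its nitrogen-oxygen end to its own carbonyl group, giving `CC(O)CON=O`; with labels the step is `C[C:7](CO[NH:1][OH:8])=[O:6]>>C[CH:7](CO[N:1]=[O:8])[OH:6]`. How high is the barrier, and which of the two breaking bonds, O8-H8 or N1-H1, is further along at the transition state? The convention for the answer is this: unless something else is named, an energy here is an electronic energy at B3LYP-D3/TZVP in the gas phase, and a barrier is counted from the reactant as the data set optimised it on its own. The saddle point and the energies, at B3LYP-D3/TZVP, come from the RGD1 data set, which assigned the saddle point to this reaction with a trained classifier and reports no path followed from it at a DFT level; ours, on the data set's geometries, are the bond orders and charges, at B3LYP-D3(BJ)/def2-SVP. The data set lists this step in the opposite direction: the side told here as the reactant is the one that it lists as the product, and the barrier told here is counted from the data set's own energies of the saddle point and of that side.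

The solution begins with the drawn structures. In the reactant, N1 carries H1 and the hydroxyl oxygen O8, which carries H8. The ketone carbon C7 is double-bonded to O6. In the product, the former H1 sits on C7 and the former H8 sits on O6, so the ketone has become a secondary alcohol. Four bonds to hydrogen are involved: N1-H1 breaks, O8-H8 breaks, C7-H1 forms and O6-H8 forms. Alongside these, C7-O6 drops to a single bond and N1-O8 rises to a double bond. The reacting atoms C7, O6, H8, O8, N1 and H1 make up a ring of six atoms at the transition state.

What should a chemist make of this before seeing any number? The forecaster reasoned that H1 would go to carbon as a hydride-like hydrogen, while it thought that H8 would go to oxygen as a proton. It argued that the tether between C7 and N1 would force a second ring onto the transition state. The forecaster judged a hydrogen on nitrogen to be a poor hydride source, and it expected the reshaping of C7 and N1 to add to the cost. The forecaster thought the overall change should be favourable, but it expected the reorganisation to make the barrier high all the same. On the two transfers, the forecaster expected the proton shift between the oxygens to be the easy one and to run ahead of the transfer to carbon. The new bond from H8 to O6 should then be close to a slightly stretched hydroxyl bond, and the old bond to O8 should be stretched but not gone.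

Now the height of the climb. The calculation gives a 42.9 kcal/mol barrier in electronic energy at B3LYP-D3/TZVP in the gas phase (above the reactant as the data set optimised it on its own). On that number: the blind forecast of 37.0 kcal/mol for the barrier in electronic energy at B3LYP-D3/TZVP in the gas phase (above the reactant as the data set optimised it on its own) lies 5.9 kcal/mol under the calculated value. For the balance of the two sides the calculation gives a reaction energy of -7.8 kcal/mol in electronic energy at B3LYP-D3/TZVP in the gas phase (between the molecules of the two sides, each as the data set optimised it on its own). For the way back the calculation gives a reverse barrier in electronic energy at B3LYP-D3/TZVP in the gas phase (above the product as the data set optimised it on its own) that comes to 50.8 kcal/mol.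

Next, the geometry of the six-atom ring. The saddle point shows N1-H1 at 1.16 Å and O8-H8 at 1.43 Å and C7-H1 at 1.57 Å and O6-H8 at 1.07 Å at the transition state. On the breaking oxygen-hydrogen bond: the forecast of 1.32 Å for O8-H8 is 0.11 Å shorter than the calculated value and counts as a hit. On the forming one: the forecast of 1.12 Å for O6-H8 is 0.05 Å longer than the calculated value and counts as a hit.

Lengths of different kinds of bond are awkward to set against each other, so the question of how far each bond has come is put to the bond orders. A word on what these mean: the charges are IAO charges and the bond orders are of Wiberg's kind, in the IAO basis, at B3LYP-D3(BJ)/def2-SVP on the data set's geometries. For the proton side, O8-H8 has made 70% of its change in bond order at the transition state, and O6-H8 has made 70% of its change in bond order. For the hydrogen going to carbon, N1-H1 has made 28% of its change in bond order, and C7-H1 has made 25% of its change in bond order. Within each transfer the two bonds can be paired: at the transition state, O8-H8 and O6-H8 are about equally far along, and at the transition state, N1-H1 and C7-H1 are about equally far along. Over the whole ring, the four forming and breaking bonds have made 48% of their change in bond order on average at the transition state, and the saddle point is central. The two heavy-atom bonds of the ring show a C7-O6 bond order of 1.31 at the transition state and an N1-O8 bond order of 1.43. The charges on the two moving hydrogens come out as H8 with a charge of 0.33 e and H1 with a charge of 0.17 e.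

In short: a barrier of 42.9 kcal/mol in electronic energy at B3LYP-D3/TZVP in the gas phase (above the reactant as the data set optimised it on its own); O8-H8 further along than N1-H1 at the transition state.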